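Let us look at what is on the board before we reach for any energy. The dipole is `CC/[CH:4]=[N+:9](/C)[O-:6]`: C4 carries an ethyl group and a hydrogen and is double-bonded to N9, N9 carries a methyl group and the formal positive charge, and O6 carries the formal negative charge. The alkene is `CC[C:7](C)=[CH2:5]`: C7 carries a methyl group and an ethyl group, and C5 is a bare methylene end.

Each end of the dipole has to find one end of the alkene, and there are two ways to pair them. In one pairing the substituted carbon C7 goes to the carbon end of the dipole: `CC/[CH:4]=[N+:9](/C)[O-:6].CC[C:7](C)=[CH2:5]>>CC[C@H:4]1[N:9](C)[O:6][CH2:5][C@@:7]1(C)CC`. Here C4-C7 forms and O6-C5 forms, and a ring of five atoms closes. In the other pairing C7 goes to the oxygen end: `CC/[CH:4]=[N+:9](/C)[O-:6].CC[C:7](C)=[CH2:5]>>CC[C@@H:4]1[N:9](C)[O:6][C@:7](C)(CC)[CH2:5]1`. Here C4-C5 forms and O6-C7 forms, and again a ring of five atoms closes. In both pairings C4-N9 drops to a single bond, and the alkene bond between C5 and C7 drops to a single bond as well.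

Each pairing goes by two names, endo and exo, with methyl as the reference group on the alkene. We therefore have four paths. The endo substituted carbon at carbon path leads to `CC[C@H]1N(C)OC[C@@]1(C)CC`, and the exo substituted carbon at carbon path leads to `CC[C@@H]1N(C)OC[C@@]1(C)CC`. The endo substituted carbon at oxygen path leads to `CC[C@H]1C[C@@](C)(CC)ON1C`, and the exo substituted carbon at oxygen path leads to `CC[C@@H]1C[C@@](C)(CC)ON1C`.

Now, what should these structures do, in the eyes of a forecaster who saw only the drawings? The forecaster reasoned that bonding C4 to C7 would press the ethyl group on C4 against the two alkyl groups on C7. It reasoned that the oxygen end would be the more nucleophilic terminus. The forecaster thought that C7 would best tolerate developing positive character. It argued that oxygen at C7 and carbon at C5 would suit the polarization of both partners. The forecaster expected that both effects would put the substituted carbon at oxygen paths below the substituted carbon at carbon paths. The forecaster judged that exo would lie somewhat below endo in each pair. The forecaster expected that the barriers would rise from the exo substituted carbon at oxygen path through the endo substituted carbon at oxygen path and the exo substituted carbon at carbon path to the endo substituted carbon at carbon path.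

The setting, unless another is named: electronic energy, ωB97M-V/def2-TZVP//B3LYP-D3(BJ)/def2-SVP, the gas phase, with a barrier measured from the separated molecules. On the four barriers, the blind forecast that the barriers would rise in the order the exo substituted carbon at oxygen path, the endo substituted carbon at oxygen path, the exo substituted carbon at carbon path and the endo substituted carbon at carbon path holds as far as the calculation tells them apart: in rising order of the barrier in electronic energy above the separated molecules at ωB97M-V/def2-TZVP//B3LYP-D3(BJ)/def2-SVP in the gas phase: the exo substituted carbon at oxygen path, 15.4 kcal/mol, and the endo substituted carbon at oxygen path, 15.5 kcal/mol, about the same; the endo substituted carbon at carbon path, 21.7 kcal/mol, and the exo substituted carbon at carbon path, 21.7 kcal/mol, about the same.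

We follow the paths now to their saddle points, where the reacting atoms form a ring of five atoms. Bond orders are Wiberg bond orders in the IAO basis, at B3LYP-D3(BJ)/def2-SVP.

We begin with the pairing that joins C7 to the carbon end. One saddle point shows C4-C7 at 2.19 Å and O6-C5 at 2.08 Å at the transition state of the endo substituted carbon at carbon path. Its partner shows C4-C7 at 2.19 Å and O6-C5 at 2.08 Å at the transition state of the exo substituted carbon at carbon path. On average the two forming bonds stand at 41% of their change in bond order at the transition state of the endo substituted carbon at carbon path. On average the two forming bonds stand at 41% of their change in bond order at the transition state of the exo substituted carbon at carbon path. C4-C7 and O6-C5 are about equally far along at the transition state of the exo substituted carbon at carbon path. Along the path, the transition state of the endo substituted carbon at carbon path is central. In the same way, the transition state of the exo substituted carbon at carbon path is central.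

Next comes the pairing that joins C7 to the oxygen end. Here we read C4-C5 at 2.18 Å and O6-C7 at 2.18 Å at the transition state of the endo substituted carbon at oxygen path. Beside it stands C4-C5 at 2.17 Å and O6-C7 at 2.18 Å at the transition state of the exo substituted carbon at oxygen path. On average the two forming bonds stand at 37% of their change in bond order at the transition state of the endo substituted carbon at oxygen path. On average the two forming bonds stand at 37% of their change in bond order at the transition state of the exo substituted carbon at oxygen path. As for position, the transition state of the endo substituted carbon at oxygen path is early. Likewise, the transition state of the exo substituted carbon at oxygen path is early.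

How evenly do the two forming bonds move on each path? In rising order of the synchronicity at the transition state: the endo substituted carbon at oxygen path, 0.90, and the exo substituted carbon at oxygen path, 0.90, about the same; the endo substituted carbon at carbon path, 0.98, and the exo substituted carbon at carbon path, 0.98, about the same.

Let us set the barriers side by side. Across the fork, the barrier in electronic energy above the separated molecules at ωB97M-V/def2-TZVP//B3LYP-D3(BJ)/def2-SVP in the gas phase of the exo substituted carbon at oxygen path lies 6.3 kcal/mol below that of the endo substituted carbon at carbon path. On the other carbon path, the barrier in electronic energy above the separated molecules at ωB97M-V/def2-TZVP//B3LYP-D3(BJ)/def2-SVP in the gas phase of the exo substituted carbon at oxygen path lies 6.3 kcal/mol below that of the exo substituted carbon at carbon path. The series as a whole spans a range of 6.3 kcal/mol between the lowest and the highest value of the barrier in electronic energy above the separated molecules at ωB97M-V/def2-TZVP//B3LYP-D3(BJ)/def2-SVP in the gas phase in the series. Inside the oxygen pairing, the barrier in electronic energy above the separated molecules at ωB97M-V/def2-TZVP//B3LYP-D3(BJ)/def2-SVP in the gas phase of the endo substituted carbon at oxygen path and that of the exo substituted carbon at oxygen path lie 0.1 kcal/mol apart, which counts as about the same. The exo substituted carbon at oxygen path and the endo substituted carbon at oxygen path lie too close to name a winner.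

Now the reaction energies. In rising order of the reaction energy in electronic energy between the separate, relaxed molecules of the two sides at ωB97M-V/def2-TZVP//B3LYP-D3(BJ)/def2-SVP in the gas phase: the exo substituted carbon at oxygen path, -33.1 kcal/mol, and the endo substituted carbon at oxygen path, -32.9 kcal/mol, about the same; the exo substituted carbon at carbon path, -28.2 kcal/mol, and the endo substituted carbon at carbon path, -27.5 kcal/mol, about the same.

Does the reaction energy go along with the barrier here?

Among the four paths, in every pair that differs in both, the lower barrier in electronic energy above the separated molecules at ωB97M-V/def2-TZVP//B3LYP-D3(BJ)/def2-SVP in the gas phase goes with the lower reaction energy between the separate, relaxed molecules of the two sides.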